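Start with what the drawing gives you. The reaction for the acetoxymethyl member is `[CH:6]#[N+:1][NH-:7].CC(=O)OC[C:4]1=[CH:8]CCC1>>CC(=O)OC[C@@:4]12CCC[C@@H:8]1[CH:6]=[N:1][NH:7]2`. The small partner, `[CH:6]#[N+:1][NH-:7]`, is a chain of three atoms: C6 carries one hydrogen, N1 sits in the middle with the plus charge, and N7 carries a hydrogen and the minus charge. The other partner is a cyclopentene whose ring double bond runs between C4 and C8. Two bonds form, C6-C8 and N7-C4, while C8-C4 drops to a single bond and C6-N1 drops from a triple to a double bond. That closes a new ring of five atoms onto the old one. Besides its ring bonds, C8 carries one hydrogen.

The one change sits on C4, an atom that gains a bond. In the acetoxymethyl member, `CC(=O)OC[C:4]1=[CH:8]CCC1`, a methylene stands between C4 and the ester oxygen. In the trifluoroacetyl member, `O=C([C:4]1=[CH:8]CCC1)C(F)(F)F`, the carbonyl carbon is bonded straight to C4, with the trifluoromethyl group on its other side.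

The forecaster reasoned that the saturated carbon would cut the acetoxymethyl group off from the double bond. It expected that alkene to stay as unreactive as a simple olefin. The forecaster expected the trifluoroacetyl carbonyl to pull hard on the double bond. It reasoned that this pull would make C8 the natural site for attack by C6. The forecaster concluded that the trifluoroacetyl member should have the lower barrier, and it expected a clear gap between the two.

What follows is electronic energy at ωB97M-V/def2-TZVP on geometries from B3LYP-D3(BJ)/def2-SVP in the gas phase, with each barrier counted from the separated molecules, wherever nothing else is named. The blind forecast that the trifluoroacetyl member would have the lower barrier holds: the barrier in electronic energy above the separated molecules at ωB97M-V/def2-TZVP//B3LYP-D3(BJ)/def2-SVP in the gas phase for the acetoxymethyl member, 5.7 kcal/mol, is higher than that for the trifluoroacetyl member, 2.5 kcal/mol. As to the size of the gap, the blind forecast of 4.0 kcal/mol for the gap by which the trifluoroacetyl member would lie below the other, both barriers taken in electronic energy above the separated molecules at ωB97M-V/def2-TZVP//B3LYP-D3(BJ)/def2-SVP in the gas phase, came out 0.8 kcal/mol too large, which counts as a hit. In the calculation, the barrier in electronic energy above the separated molecules at ωB97M-V/def2-TZVP//B3LYP-D3(BJ)/def2-SVP in the gas phase of the trifluoroacetyl member lies 3.2 kcal/mol below that of the acetoxymethyl member.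

Now for the transition states, one bond at a time. The charges are IAO charges and the bond orders are of Wiberg's kind, in the IAO basis, at B3LYP-D3(BJ)/def2-SVP. The group sits on C4. The bond to ask about next is N7-C4, the one that reaches that atom. The share of its change in bond order that N7-C4 has made at the transition state of the acetoxymethyl member, 23%, is larger than that at the transition state of the trifluoroacetyl member, 13%. Then comes the bond at the carbon that carries no group. The share of its change in bond order that C6-C8 has made at the transition state of the acetoxymethyl member, 27%, and that at the transition state of the trifluoroacetyl member, 28%, are about the same. Now set the two bonds of each member against each other: C6-C8 and N7-C4 are about equally far along at the transition state of the acetoxymethyl member, and C6-C8 is further along than N7-C4 at the transition state of the trifluoroacetyl member. On the position along the path, the transition state is early in both members.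

The step ends in the fused product, drawn for the trifluoroacetyl member as `O=C(C(F)(F)F)[C@@]12CCC[C@@H]1C=NN2`. At that end of the path, the reaction energy in electronic energy between the separate, relaxed molecules of the two sides at ωB97M-V/def2-TZVP//B3LYP-D3(BJ)/def2-SVP in the gas phase for the trifluoroacetyl member, -65.7 kcal/mol, is higher than that for the acetoxymethyl member, -72.2 kcal/mol. For comparison, the barrier in electronic energy above the separated molecules at B3LYP-D3(BJ)/def2-SVP in the gas phase for the acetoxymethyl member, 0.5 kcal/mol, is higher than that for the trifluoroacetyl member, -2.2 kcal/mol.

Now the charges on the reacting atoms. At the nitrogen end, the charge on N7 at the transition state of the trifluoroacetyl member, -0.34 e, is more positive than that at the transition state of the acetoxymethyl member, -0.37 e. On the first of the two ring carbons, the charge on C8 at the transition state of the acetoxymethyl member, -0.16 e, is more negative than that at the transition state of the trifluoroacetyl member, -0.09 e. On the ring carbon that bears the group, the charge on C4 at the transition state of the trifluoroacetyl member, -0.07 e, is more negative than that at the transition state of the acetoxymethyl member, -0.01 e. At the carbon of the small partner, the charge on C6 at the transition state of the trifluoroacetyl member, -0.12 e, is more positive than that at the transition state of the acetoxymethyl member, -0.17 e.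

Does the charge on C6 go along with the barrier here?

In this pair the lower barrier in electronic energy above the separated molecules at ωB97M-V/def2-TZVP//B3LYP-D3(BJ)/def2-SVP in the gas phase goes with the less negative charge on C6 at the transition state.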